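`CO[C:8]1=[C:1](c2ccncc2)[CH2:9][S:6](=O)(=O)[CH2:4]1`

A methoxy group sits on C8 and a pyridine ring sits on C1, bound through the ring carbon opposite its nitrogen. C8 and C1 are the two ends of a carbon-carbon double bond. Next to them stand two methylene carbons, C4 on C8 and C9 on C1, and each of these is bonded to S6, the sulfur that carries two oxo oxygens. The step as drawn is `CO[C:8]1=[C:1](c2ccncc2)[CH2:9][S:6](=O)(=O)[CH2:4]1>>CO[C:8]([C:1](c1ccncc1)=[CH2:9])=[CH2:4].O=[S:6]=O`. As drawn, from left to right, this step is a cheletropic loss of sulfur dioxide from a 3-sulfolene to a diene.

What is the reactant? `CO[C:8]1=[C:1](c2ccncc2)[CH2:9][S:6](=O)(=O)[CH2:4]1` is a single five-membered ring of four carbons and one sulfur, running C8, C1, C9, S6, C4 and closing through the bond C8-C4. The pyridine ring stands outside it as a substituent on C1, and the methoxy group stands outside it on C8.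

Which bonds change? Two bonds break, C9-S6 and C4-S6, and these are the two bonds that S6 has to carbon. C9-C1 rises to a double bond. C8-C4 rises to a double bond. C1-C8 drops to a single bond.

What comes out of the step? Two molecules do. S6 departs with its two oxygens as sulfur dioxide, `O=S=O`. The five-membered ring is gone, and what remains is the open-chain diene `[CH2:4]=[C:8](OC)[C:1](=[CH2:9])c1ccncc1`: C4 and C9 are now its terminal methylene ends, while C8 bears the methoxy group and C1 the pyridine ring at its two inner carbons.

Counted from the reactant at its lowest located minimum: electronic energies, gas phase, geometries from B3LYP-D3(BJ)/def2-SVP throughout. The barrier of this step: 31.0 kcal/mol at M06-2X/def2-TZVP; 32.0 kcal/mol at ωB97M-V/def2-TZVP; the move, +1.0 kcal/mol. Of its class 477 steps are computed alike: for them that move has a median of +2.1 kcal/mol, and eight of ten lie between +1.7 kcal/mol and +2.7 kcal/mol: this step lies under the lower end of that span. What to allow for on a next step of this class computed alike: 0.6 kcal/mol around the barrier at M06-2X/def2-TZVP with the class's median added, as in eight of ten or more of these steps. This step's own sum, 33.1 kcal/mol, misses its barrier at ωB97M-V/def2-TZVP by 1.1 kcal/mol: more than the allowance.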